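A first thought on seeing the structures goes to what the arrow does to the sulfur: `C[S@@:8]([CH2:9][C:7](Cl)=[CH2:6])=[N:5]C(=O)c1cccc(F)c1>>C[S:8][N:5](C(=O)c1cccc(F)c1)[CH2:6][C:7](Cl)=[CH2:9]`. The step drawn here, read from left to right, is a [2,3] rearrangement of an allyl sulfilimine to an N-allyl sulfenamide. On the left, S8 carries a methyl group, the allyl chain through C9 and a double bond to N5, and N5 bears an acyl group with a fluorine on its benzene ring. The chlorine stands on C7. On the right, N5 holds S8, the acyl group and C6. The bond C6-N5 forms and the bond C9-S8 breaks. In the same step S8-N5 drops to a single bond, while C7-C9 rises to a double bond and C6-C7 drops to a single bond, so the alkene has moved along the chain.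

The forecaster reasoned that the reactant was a sulfur-nitrogen ylide with considerable negative charge on nitrogen. It thought that the acyl group would spread this charge into the carbonyl and make the nitrogen a somewhat poorer nucleophile. The forecaster argued that this should lift the barrier slightly above that of the simplest allyl sulfilimines. The forecaster judged the neutral sulfenamide to be much more stable than the ylide. It concluded that the step should be strongly exothermic and that the transition state should lie on the early side. The forecaster thought of sulfur-carbon bonds as long and soft. It pictured the breaking bond as only moderately stretched and the forming bond as still long.

The calculation locates a saddle point with a single imaginary frequency of 254i cm-1. The bond that breaks comes up for inspection next. The optimised reactant has C9-S8 measuring 1.88 Å at the reactant end of the path. The saddle point has C9-S8 measuring 2.42 Å at the transition state. The forecast of 2.45 Å for C9-S8 proved 0.03 Å too long, which counts as a hit.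

Now the bond that forms. The optimised product has C6-N5 measuring 1.46 Å at the product end of the path. The saddle point holds C6-N5 measuring 2.29 Å at the transition state. The forecast of 2.15 Å for C6-N5 proved 0.14 Å too short, which counts as a hit.

How far have the bonds come at that point? By bond order is meant the Wiberg bond order in the IAO basis, by charge the IAO charge, at B3LYP-D3(BJ)/def2-SVP. The saddle point carries C6-N5 with a bond order of 0.27 at the transition state and C9-S8 with a bond order of 0.40. The allyl frame has its own values, with C7-C9 with a bond order of 1.40 and C6-C7 with a bond order of 1.51. C6-N5 has made 27% of its change in bond order, and C9-S8 has made 52% of its change in bond order. On average the two forming and breaking bonds stand at 40% of their change in bond order, and the calculation assigns a synchronicity of 0.69 at the transition state. The blind forecast that the transition state would be early holds: the transition state is early.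

The course of the path can be stated as well. Along the path the bonds change in one stage, and along the path C6-N5 lags behind C9-S8. The motion at the saddle point tells the same two bonds apart in another measure. Of the stretching of the two forming and breaking bonds in the imaginary mode, C6-N5 makes up 62%.

The charges on the atoms of the breaking bond complete the description of the structures. The sulfur starts with a charge of 0.86 e on S8 at the reactant end of the path and the saddle point shows a charge of 0.58 e on S8 at the transition state. The allyl end starts with a charge of -0.36 e on C9 at the reactant end of the path and the saddle point shows a charge of -0.28 e on C9 at the transition state.

What remains is the energy of the step. Unless the sentence names something else, read every energy as electronic energy at ωB97M-V/def2-TZVP on geometries from B3LYP-D3(BJ)/def2-SVP in the gas phase and every barrier as measured from the minimum at the reactant end of the path. For the overall step the calculation places a -19.6 kcal/mol reaction energy at ωB97M-V/def2-TZVP//B3LYP-D3(BJ)/def2-SVP in the gas phase, in electronic energy, between the minima at the two ends of the path. On the height of the saddle point, with the saddle point and the minima on both sides kept as optimised at B3LYP-D3(BJ)/def2-SVP, the barrier in electronic energy above the minimum at the reactant end of the path in the gas phase comes to 10.6 kcal/mol at B3LYP-D3(BJ)/def2-SVP, 16.7 kcal/mol at M06-2X/6-31G(d), 20.5 kcal/mol at M06-2X/def2-TZVP, 21.2 kcal/mol at ωB97X-D/def2-TZVP and 21.4 kcal/mol at ωB97M-V/def2-TZVP. The blind forecast of 22.0 kcal/mol for the barrier in electronic energy above the minimum at the reactant end of the path at ωB97M-V/def2-TZVP//B3LYP-D3(BJ)/def2-SVP in the gas phase proved 0.6 kcal/mol too high, which counts as a hit.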